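Bonds to make and break in `CC(C)(C)[C@H]1[C@H]([N+](=O)[O-])[C@@H:8]2[CH:1]=[CH:5][C@H:6]1[N:2]=[N:9]2>>CC(C)(C)[C@H]1[C@H]([N+](=O)[O-])[CH:8]=[CH:1][CH:5]=[CH:6]1.[N:2]#[N:9]`: C6-N2 breaks, N9-C8 breaks, and every bond of the product side joins atoms already bonded in the reactant.

As drawn, from left to right, this step is a retro-Diels-Alder loss of dinitrogen from the bicyclic adduct of an azine and an alkene.

The reactant, `CC(C)(C)[C@H]1[C@H]([N+](=O)[O-])[C@@H:8]2[CH:1]=[CH:5][C@H:6]1[N:2]=[N:9]2`, is a bicycle with eight ring atoms, six carbons and two nitrogens, and its three bridges have two atoms each. C6 and C8 are the bridgeheads, each drawn with one hydrogen. One bridge is the nitrogen pair, N2 and N9, joined by a double bond, with N2 on C6 and N9 on C8. A second bridge is C1 and C5, also joined by a double bond, with C1 on C8 and C5 on C6. The third bridge holds two saturated carbons with one hydrogen each: the one attached to C6 carries the tert-butyl group, and the one attached to C8 carries the nitro group.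

The product side has two molecules. `[N:2]#[N:9]` is dinitrogen, made of N2 and N9 alone, and N2-N9 rises to a triple bond. `CC(C)(C)[C@@H]1[CH:6]=[CH:5][CH:1]=[CH:8][C@H]1[N+](=O)[O-]` is a cyclohexadiene, a single six-membered carbon ring. C6 and C8 carry stereo marks in the reactant and none in the product, where each is an alkene carbon with one hydrogen. In that ring C8-C1 rises to a double bond, C6-C5 rises to a double bond, and C1-C5 drops to a single bond.

Each reaction energy is taken between the separate, relaxed molecules of the two sides; electronic energies in the gas phase are used throughout; the two levels differ in how the energy is computed, not in the structures: the geometries are those of B3LYP-D3(BJ)/def2-SVP.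

From M06-2X/def2-TZVP to ωB97M-V/def2-TZVP this step's reaction energy goes from -39.9 kcal/mol to -37.7 kcal/mol; that is a shift of +2.2 kcal/mol.

In this class, with 538 steps counted, the shift has a median of +2.1 kcal/mol, eight of ten from +1.8 kcal/mol to +2.5 kcal/mol; this step, one of those counted, lies inside that span.

On a further step of the class, add 2.1 kcal/mol to the value at M06-2X/def2-TZVP, and the result estimates that step's reaction energy at ωB97M-V/def2-TZVP; 0.4 kcal/mol is the margin, that span's farthest reach from its median; such a margin covers the move from one level to the other and says nothing of the error left at the second.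

For this step the rule yields -39.9 kcal/mol plus 2.1 kcal/mol, that is -37.8 kcal/mol; the calculation at ωB97M-V/def2-TZVP has -37.7 kcal/mol, 0.1 kcal/mol away, inside the margin.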